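The structures of `c1nccc(Nn2c(/[CH:3]=[N:7]/c3ccc(F)cc3)ccc2)c1.[C@H]1([C:2]([OH:4])=O)[N:11](/[CH:6]=[CH:5]/C)CCC1>>c1cn(c(c1)[C@H:3]([C@H:5](/[CH:6]=[N+:11]1\[C@@H](CCC1)[C:2]([O-:4])=O)C)[NH:7]c1ccc(F)cc1)Nc1ccncc1` show what stands on the reacting atoms. C3 carries a hydrogen and a pyrrole ring, whose ring nitrogen bears an amino link to a pyridine ring; its double-bond partner N7 carries a fluorophenyl ring. In the enamine, C5 bears a methyl group and is double-bonded to C6, and C6 is bonded to the ring nitrogen N11. The carbon next to N11 in that ring bears the carboxylic acid group, with C2 as its carbon, O4 as its hydroxyl oxygen and H4 as its acidic hydrogen. That ring is five-membered.

Between the two sides of the reaction, C3-C5 forms, N7-H4 forms and H4-O4 breaks. C6-C5 falls to a single bond, N7-C3 becomes a single bond, and N11-C6 turns into a double bond. In the product, N11 bears a formal positive charge and O4 a formal negative one. In kind, the step is an addition of a proline enamine to an imine.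

How high is the barrier of this step? Which kind of energy is being quoted, and from which zero is it counted?

For what comes next, the zero is the separated molecules, in gas-phase electronic energy, save where noted. The origin of both geometries and energies is OrbMol v2, a neural network potential. The saddle point defines a barrier that comes to 5.0 kcal/mol above the separate molecules, in electronic energy. The path was traced from one initial conformer.

In the treatment of low modes after Grimme, the entropy of each vibration lies between that of a harmonic oscillator and that of a free rotor, the softer vibrations standing closer to the rotor, while zero-point energy and enthalpy stay harmonic. On the scale of free energy (1 atm, 298 K, Grimme's treatment of low modes), the barrier from the isolated molecules stands 17.0 kcal/mol higher than in electronic energy. The step then has a barrier that comes to 22.0 kcal/mol above the isolated molecules, in free energy.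

From where is the barrier counted? Two partners offer two zeros, and the choice between them belongs to any quoted value. From the partners' complex the electronic barrier is 13.5 kcal/mol higher than from the separate molecules. The same saddle point carries a barrier that comes to 18.5 kcal/mol above the complex of both partners, in electronic energy. It also carries a barrier that comes to 20.3 kcal/mol above the partners' complex, in free energy.

This step has a reaction energy that comes to 1.3 kcal/mol between the path's two minima (the zero here is the complex, not the isolated molecules), in electronic energy. The potential stands in for ωB97M-V in def2-TZVPD. A correction fitted to DFT on related steps lowered the energy of the saddle point by three tenths of a kcal/mol. The electronic energies contain no zero-point energy, while a hydrogen moves in this step.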